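`C/[N:2]=[N+:6](\C)[N-:3]C.C/[CH:8]=[CH:4]\C>>C[N:2]1[N:6](C)[N:3](C)[C@@H:4](C)[C@H:8]1C`

`COC(=O)[N-:3]/[N+:6](C)=[N:2]/C.C/[CH:8]=[CH:4]\C>>COC(=O)[N:3]1[N:6](C)[N:2](C)[C@H:8](C)[C@@H:4]1C`

One class holds both reactions shown: taken from left to right as drawn, either one is a 1,3-dipolar cycloaddition of an azimine to an alkene.

Both the methyl member and the methoxycarbonyl member take the same alkene on the left-hand side, with C8 and C4 joined by a double bond and one methyl group on each of these carbons. Both also take a chain of three nitrogens, N2, N6 and N3, with a double bond from N2 to N6, a positive charge on N6, a negative charge on N3, and a methyl group on each of N2 and N6. On the right-hand side of each reaction stands one molecule, a saturated five-membered ring of N2, N6, N3, C4 and C8. Its new bonds are N2-C8 and N3-C4, which join the two ends of the nitrogen chain to the two alkene carbons. N2-N6 drops to a single bond, C8-C4 drops to a single bond, and the formal charges on N6 and N3 are gone. The one group that is changed sits on N3: a methyl group in the methyl member, and in the methoxycarbonyl member a methoxycarbonyl group, joined through its carbonyl carbon. N3 is one of the atoms whose bonds change, and the group stands directly on it on both sides: at the end of the chain on the left, in the ring on the right.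

Reaction energies are ranked with their signs, the more negative being the lower, and not ranked at 1.0 kcal/mol or less apart; the structures of reactants and products were optimised once, in the gas phase, and both media use them; both reaction energies are defined alike: the difference between the separate, relaxed molecules of the two sides, with the left-hand side subtracted; the reaction energies compared are electronic ones, from the single level B3LYP-D3(BJ)/def2-SVP. For the reaction energy in the gas phase the calculation returns -31.0 kcal/mol for the methyl member and -41.5 kcal/mol for the methoxycarbonyl member: the methoxycarbonyl member is lower in reaction energy by 10.5 kcal/mol. Taken in a conductor-like polarizable continuum model of acetonitrile, the reaction energy is -27.3 kcal/mol in the methyl member's case and -35.9 kcal/mol in the methoxycarbonyl member's; the methoxycarbonyl member's reaction energy is the lower of the two, by 8.6 kcal/mol. On paper, the methoxycarbonyl member's reaction forwards and the methyl member's backwards add up to an exchange, whose energy is the methoxycarbonyl member's reaction energy less the methyl member's. On going from the gas phase to the conductor-like model of acetonitrile the reaction energy of the methyl member shifts by +3.7 kcal/mol, the one of the methoxycarbonyl member by +5.6 kcal/mol; the difference between the two changes by 1.9 kcal/mol, from -10.5 kcal/mol to -8.6 kcal/mol. For this class the count runs over 289 pairs, which draw on 214 reactions: one reaction energy shifts by 6.1 kcal/mol and a pair's difference by 1.0 kcal/mol (median sizes); in eight pairs out of ten the difference changes by 1.7 kcal/mol at most; a lower member is named in the gas phase in 224 pairs; in the conductor-like model of acetonitrile that member stays lower in 193, gives way in 1, and the call is too close in 30; this pair is part of that count. For a pair of the class that was not counted, the difference in the gas phase is kept as the estimate in the conductor-like model of acetonitrile, with 1.7 kcal/mol either way covering eight cases out of ten; the ranking is kept in 193 of 224 ranked pairs; the 1.0 kcal/mol of a difference compares with 6.1 kcal/mol for a reaction energy on its own: at least double; whether the continuum model is right in itself, these counts do not say. In this pair the difference changes by 1.9 kcal/mol, outside the rule's 1.7 kcal/mol; the methoxycarbonyl member stays the lower member, in the gas phase and in the conductor-like model of acetonitrile.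

How often such an estimate holds was counted on some computed cases of the class; for further cases it may hold less often.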